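The bonds that have to be made and broken carry the atom labels of the drawn reaction, `[CH:4]#[N+:9][NH-:7].CN(C)[CH:6]=[CH2:3]>>CN(C)[C@@H:6]1[CH:4]=[N:9][NH:7][CH2:3]1`. As drawn, from left to right, this step is a 1,3-dipolar cycloaddition of a nitrile imine to an alkene.

No bond breaks. Two bonds form: C4-C6 and N7-C3. The nitrile imine is a chain of three heavy atoms. C4 carries one hydrogen and a triple bond to N9. N9 carries a formal positive charge and no hydrogen, and a single bond joins it to N7. N7 carries one hydrogen and a formal negative charge. The two charges cancel, so the molecule is neutral overall. The alkene has two different ends. C3 is a methylene end with two hydrogens. C6 carries one hydrogen and a dimethylamino group, whose nitrogen bears two methyl groups; none of the bonds of that group is among those that change. C4-C6 joins the carbon end of the nitrile imine to the substituted alkene carbon, and N7-C3 joins its nitrogen end to the methylene end. C6-C3, a double bond in the alkene, drops to a single bond. C4-N9 is drawn triple on the left and double on the right. At the saddle point the reacting atoms C4, N9, N7, C3 and C6 form a ring of five atoms.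

New in the product is a neutral ring of five atoms. In it C4 bears one hydrogen and a double bond to N9, N7 bears its hydrogen and no formal charge, C3 is a ring methylene between N7 and C6, and C6 holds the dimethylamino group and one hydrogen, with its configuration drawn as one defined arrangement.

B3LYP-D3(BJ)/def2-SVP, gas phase, for energies, geometries and harmonic frequencies alike; in this class two molecules meet at the saddle point, and both barriers count from the separated molecules. The energy that vibrations keep at absolute zero, the zero-point energy, differs between starting point and saddle point: that difference is added. 8.9 kcal/mol in electronic energy, 10.5 kcal/mol with zero-point energy: a correction of +1.6 kcal/mol. Four in five of 176 counted reactions of the class show a correction from +0.8 kcal/mol to +1.6 kcal/mol, median +1.4 kcal/mol. What to try on a further reaction of the class: add 1.4 kcal/mol, allow a margin of 0.6 kcal/mol; at least four cases in five stayed inside that. Here: 8.9 kcal/mol plus 1.4 kcal/mol makes 10.3 kcal/mol, against 10.5 kcal/mol computed: 0.2 kcal/mol apart, inside the margin.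

How often such an estimate holds was counted on some computed cases of the class; for further cases it may hold less often.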